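Student: When someone quotes "the barrier" for this cycloaddition, which number do they mean?

Tutor: Let us begin with the structures. In `CC(=O)[N-:6][N+:4](C)=[CH2:1]` the methylene carbon C1 is doubly bonded to the positively charged N4, which carries a methyl group. N4 is joined to the negatively charged N6, and N6 bears an acetyl group. In `CCC[CH:2]=[CH2:8]` C2 carries the propyl chain and C8 is the unsubstituted end of the double bond. C1-C2 forms and N6-C8 forms, so a five-membered ring closes, as drawn in `CCC[C@@H]1CN(C)N(C(C)=O)C1`. The shape of the transition state is endo.

The forecaster reasoned that the acetyl group spreads out the negative charge on N6 and makes the dipole less reactive. It reasoned also that the alkene has no activating substituent, so the barrier should come out moderately high. For the reaction energy, the forecaster argued that two pi bonds are traded for two sigma bonds. It thought that the loss of the dipole's delocalisation would offset part of that, and it expected a strongly downhill step all the same.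

Now a convention is needed: the level is ωB97M-V/def2-TZVP//B3LYP-D3(BJ)/def2-SVP in the gas phase and the energies are given in electronic energy, unless something else is named; a barrier is counted from the separated molecules. For the bare saddle point the calculation finds a barrier of 13.3 kcal/mol in electronic energy above the separated molecules at ωB97M-V/def2-TZVP//B3LYP-D3(BJ)/def2-SVP in the gas phase. On the height of the climb, the blind forecast of 20.0 kcal/mol for the barrier in electronic energy above the separated molecules at ωB97M-V/def2-TZVP//B3LYP-D3(BJ)/def2-SVP in the gas phase lies 6.7 kcal/mol over the calculated value. The blind forecast of -38.0 kcal/mol for the reaction energy in electronic energy between the separate, relaxed molecules of the two sides at ωB97M-V/def2-TZVP//B3LYP-D3(BJ)/def2-SVP in the gas phase lies 11.2 kcal/mol over the calculated value.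

Next comes the kind of energy. With the vibrations at rest included, going from electronic energy to electronic energy with zero-point energy at B3LYP-D3(BJ)/def2-SVP in the gas phase raises the barrier, counted from the separated molecules, by 1.3 kcal/mol. One step further, going from electronic energy to enthalpy at B3LYP-D3(BJ)/def2-SVP in the gas phase moves the barrier, counted from the separated molecules, by 0.8 kcal/mol, which counts as about the same. The free energy of activation is the difference in free energy between the saddle point and the chosen starting point, and it is the quantity that enters a rate expression. In its harmonic form the same saddle point has a barrier of 27.4 kcal/mol in free energy (harmonic, 1 atm) above the separated molecules at ωB97M-V/def2-TZVP//B3LYP-D3(BJ)/def2-SVP in the gas phase. Treating the low modes differently, one obtains a barrier of 28.1 kcal/mol in free energy (low modes after Grimme, 1 atm) above the separated molecules at ωB97M-V/def2-TZVP//B3LYP-D3(BJ)/def2-SVP in the gas phase. A change of standard state leaves a barrier of 26.2 kcal/mol in free energy (low modes after Grimme, 1 M) above the separated molecules at ωB97M-V/def2-TZVP//B3LYP-D3(BJ)/def2-SVP in the gas phase.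

Last, the starting point of the count. The two partners can form a complex, and from there the computed value is a barrier of 12.3 kcal/mol in electronic energy above the complex of the two partners at ωB97M-V/def2-TZVP//B3LYP-D3(BJ)/def2-SVP in the gas phase.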